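What could the forecaster see? The drawn structures, the list of bonds that change, the method and the medium. What could it not see? Any number of the calculation. I keep that in mind and read the structures myself.

The reactants are `[CH2:5]=[CH2:3]` and `C[O:7]/[C:1](=C/N)[OH:9]`. The products are `C[O:7][CH2:3][CH3:5]` and `NC=[C:1]=[O:9]`. I commit to the bookkeeping. C5-H9 forms. C3-O7 forms. H9-O9 breaks. O7-C1 breaks. The six reacting atoms C3, C5, H9, O9, C1 and O7 make a ring at the transition state. The drawn C3-C5 double bond drops to a single bond. C1-O9, drawn single in the reactant, rises to a double bond in the ketene product. Good. That is all the drawing tells me.

Now the forecaster's line of thought. The forecaster reasoned that the alkene carries no substituent that would polarise it, so that both new bonds should be hard to make. It thought the methoxy oxygen would leave poorly. It reasoned that C1 would have to rehybridise from trigonal toward linear before the ketene could give anything back. From this it expected a high barrier, of the kind it held to be typical for group transfers to a plain alkene. The forecaster judged the step to be unfavourable in energy, since it thought the ketene would cost what the reactant's conjugation gave. The forecaster concluded that the transition state should therefore look like the products. It expected the new carbon-oxygen bond to be close to a single bond in the making, and it expected the hydrogen to sit nearer the carbon than the oxygen.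

Next, the calculation. I begin with geometry. The saddle point shows C5-H9 at 1.25 Å and C3-O7 at 1.94 Å and H9-O9 at 1.43 Å and O7-C1 at 1.48 Å at the transition state.

How far has each bond come? One convention is needed: charges are IAO charges and bond orders are Wiberg bond orders in the IAO basis, at B3LYP-D3(BJ)/def2-SVP on the data set's geometries. On the hydrogen's two bonds: C5-H9 stands at 60% of its change in bond order at the transition state, and H9-O9 stands at 67% of its change in bond order. On the two carbon-oxygen bonds: C3-O7 stands at 42% of its change in bond order, and O7-C1 stands at 21% of its change in bond order. I set pairs side by side as the calculation allows: at the transition state, C3-O7 is less advanced than C5-H9, and at the transition state, H9-O9 is further along than O7-C1. Over the ring as a whole, on average the four forming and breaking bonds stand at 47% of their change in bond order at the transition state. The charges add one detail, since the calculation gives C5 with a charge of -0.46 e and H9 with a charge of 0.25 e.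

Now I need energies, and a convention for them: barriers are counted from the separate reactants, each as the data set optimised it on its own; unless something else is named they are given in electronic energy, in the gas phase, at B3LYP-D3/TZVP. The energies are the RGD1 data set's own, at B3LYP-D3/TZVP; the set assigned the saddle point to this reaction with a trained classifier and reports no path followed from it at a DFT level; bond orders and charges are ours, at B3LYP-D3(BJ)/def2-SVP on the data set's geometries. For the forward direction the calculation gives a barrier of 43.9 kcal/mol in electronic energy at B3LYP-D3/TZVP in the gas phase (above the separate reactants, each as the data set optimised it on its own). Between the two sides it gives a reaction energy of 1.0 kcal/mol in electronic energy at B3LYP-D3/TZVP in the gas phase (between the molecules of the two sides, each as the data set optimised it on its own). For the way back it gives a reverse barrier of 42.9 kcal/mol in electronic energy at B3LYP-D3/TZVP in the gas phase (above the separate products, each as the data set optimised it on its own).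

Now the verdicts, one guess at a time. On the height: the blind forecast of 45.0 kcal/mol for the barrier in electronic energy at B3LYP-D3/TZVP in the gas phase (above the separate reactants, each as the data set optimised it on its own) came out 1.1 kcal/mol too high, which counts as a hit. On the new bond to hydrogen: the blind forecast of 1.42 Å for C5-H9 at the transition state came out 0.17 Å too long. On the new carbon-oxygen bond: the forecast of 2.02 Å for C3-O7 came out 0.08 Å too long, which counts as a hit. On the look of the saddle point: the blind forecast that the transition state would be late does not hold: the saddle point is central.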